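Which bonds change in the reaction `CO[B:1](OC)[CH2:7][CH:6]=[CH2:5].FC(F)(F)[CH:2]=[O:9]>>CO[B:1](OC)[O:9][C@@H:2](C(F)(F)F)[CH2:5][CH:6]=[CH2:7]`, and what barrier does the calculation give for it?

C5-C2 forms, B1-O9 forms and C7-B1 breaks. Two bonds form and one breaks, and three other bonds change their order in the same step. C6-C7 rises to a double bond. C5-C6 drops to a single bond. O9-C2 drops to a single bond.

One reactant is a boron compound: B1 carries two methoxy groups and a three-carbon allyl chain, attached through C7, and that chain ends in the double bond between C6 and C5, with C5 as a terminal methylene. The other reactant is trifluoroacetaldehyde: C2 carries a hydrogen and the trifluoromethyl group and is doubly bonded to O9. Reading the two structures side by side gives the atoms that meet: C5, the end of the chain that is unattached to B1, joins C2, and O9 joins B1. In the product O9 links B1 to C2, and B1 carries three oxygen atoms and no carbon. The chain has changed its point of attachment: C5 is now bound to C2, and C7, bound to boron in the reactant, is now the terminal methylene of the new double bond to C6. C2 now carries four different groups, hydrogen, trifluoromethyl, O9 and C5, and the product is drawn as one configuration at that centre. No structure here carries a formal charge.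

At the saddle point the reacting atoms form a ring of six atoms, a chair. Going round it from B1, the atoms run O9, C2, C5, C6 and C7, and the six links of that ring are the six bonds that change.

No structure was relaxed in a solvent: each number there rests on single points at the gas-phase geometries and is set against the gas phase; energies are electronic, at B3LYP-D3(BJ)/def2-SVP, the barrier counted from the complex of the two partners; 0.5 kcal/mol or less counts as about the same. The calculation gives the step a barrier of 7.7 kcal/mol in the gas phase. In the conductor-like model acetonitrile lowers the barrier by 0.4 kcal/mol and toluene lowers it by 0.2 kcal/mol: both count as about the same as in the gas phase. In SMD acetonitrile lowers the barrier by 0.2 kcal/mol and toluene leaves it unchanged to the tenth of a kcal/mol: both count as about the same as in the gas phase. For each solvent the two continuum models, the conductor-like one and SMD, give barriers within 0.5 kcal/mol of each other. The charges are IAO charges. As drawn, the labelled atoms are B1, C7, C6, C5, C2 and O9, and the bonds that change at them are C5-C2, B1-O9, C7-B1, C6-C7, C5-C6 and O9-C2. At the transition state the labelled atoms bear 0.16 e less charge, signs aside, than at the reactant end of the path. Of every 100 steps computed alike whose labelled atoms bear over 0.10 e less charge, signs aside, at the transition state, acetonitrile in the conductor-like model lowers the barrier in 31, leaves it about the same in 36 and raises it in 33: this step is one of the 36 with about the same barrier; in SMD acetonitrile leaves this step's barrier about the same.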